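I start from what is drawn: `C/[N:9]=[N+:4](\C)[N-:1]C(=O)C(F)(F)F.c1coc([C:3]#[CH:2])c1>>C[N:9]1[N:4](C)[N:1](C(=O)C(F)(F)F)[C:3](c2ccco2)=[CH:2]1`. N9 carries a methyl group and a double bond to N4. N4 is the central nitrogen, with its own methyl group and a formal positive charge. N1 carries the formal negative charge and the trifluoroacetyl group. On the other molecule, C3 carries the furan ring and C2 carries only a hydrogen. I pair the ends now: N9-C2 forms and N1-C3 forms. N9-N4 drops to a single bond. C2-C3 goes from triple to double. The product ring has five atoms: N9, N4, N1, C3 and C2. As drawn, from left to right, this step is a 1,3-dipolar cycloaddition of an azimine to an alkyne.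

First the barrier. The forecaster reasoned that the weak nitrogen-nitrogen pi system would let the azimine bend easily. It thought the trifluoroacetyl group would draw charge off N1 and make that end less nucleophilic. That group should raise the barrier somewhat. The furan ring should help a little as N1 approaches C3. Bending both alkyne carbons should still cost energy. The forecaster judged that these effects would offset one another.

Now the driving force. The forecaster argued that two strong carbon-nitrogen sigma bonds would outweigh the loss of a weak nitrogen-nitrogen pi bond and an alkyne pi bond. It reasoned that the conjugation of N1 with the trifluoroacetyl group would be partly lost. It expected less driving force than an azide forming a triazole would have. Still, the step should be clearly downhill.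

Now I need numbers. Unless something else is named, an energy here is an electronic energy at ωB97M-V/def2-TZVP on geometries from B3LYP-D3(BJ)/def2-SVP in the gas phase and a barrier is counted from the separated molecules. The calculation gives a barrier that comes to 12.4 kcal/mol above the separated molecules, in electronic energy at ωB97M-V/def2-TZVP//B3LYP-D3(BJ)/def2-SVP in the gas phase. The blind forecast of 18.0 kcal/mol for the barrier in electronic energy above the separated molecules at ωB97M-V/def2-TZVP//B3LYP-D3(BJ)/def2-SVP in the gas phase turned out 5.6 kcal/mol too high.

I move off the bare electronic energy one kind at a time. Zero-point energy comes in first, with a barrier that comes to 13.0 kcal/mol above the separated molecules, in electronic energy with zero-point energy at ωB97M-V/def2-TZVP//B3LYP-D3(BJ)/def2-SVP in the gas phase. Enthalpy is next, with a barrier that comes to 12.7 kcal/mol above the separated molecules, in enthalpy at ωB97M-V/def2-TZVP//B3LYP-D3(BJ)/def2-SVP in the gas phase. Free energy comes after that, and I write down a barrier that comes to 26.3 kcal/mol above the separated molecules, in free energy (harmonic, 1 atm) at ωB97M-V/def2-TZVP//B3LYP-D3(BJ)/def2-SVP in the gas phase. The low modes after Grimme come next, and I note a barrier that comes to 27.1 kcal/mol above the separated molecules, in free energy (low modes after Grimme, 1 atm) at ωB97M-V/def2-TZVP//B3LYP-D3(BJ)/def2-SVP in the gas phase.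

One term remains. The standard state says at which reference a free energy is counted: for a dissolved species that is a fixed molarity, in place of a fixed gas pressure. I switch to that reference and take a barrier that comes to 24.4 kcal/mol above the separated molecules, in free energy (harmonic, 1 M) at ωB97M-V/def2-TZVP//B3LYP-D3(BJ)/def2-SVP in the gas phase. With the low modes after Grimme on the same reference, I settle on a barrier that comes to 25.2 kcal/mol above the separated molecules, in free energy (low modes after Grimme, 1 M) at ωB97M-V/def2-TZVP//B3LYP-D3(BJ)/def2-SVP in the gas phase.

Now where the step leads. The path ends with a reaction energy of -51.3 kcal/mol between the minima at the two ends of the path, in electronic energy at ωB97M-V/def2-TZVP//B3LYP-D3(BJ)/def2-SVP in the gas phase. I also write down a reaction energy of -52.1 kcal/mol between the minima at the two ends of the path, in electronic energy at B3LYP-D3(BJ)/def2-SVP in the gas phase. The separate molecules give a reaction energy of -62.1 kcal/mol between the separate, relaxed molecules of the two sides, in electronic energy at ωB97M-V/def2-TZVP//B3LYP-D3(BJ)/def2-SVP in the gas phase. The blind forecast of -40.0 kcal/mol for the reaction energy in electronic energy between the separate, relaxed molecules of the two sides at ωB97M-V/def2-TZVP//B3LYP-D3(BJ)/def2-SVP in the gas phase turned out 22.1 kcal/mol too high.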